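`C[c:8]1[n:11][n:6][cH:1][n:9][n:5]1.[CH2:10]=[CH2:4]>>C[C@@:8]12[N:11]=[N:6][C@@H:1]([N:9]=[N:5]1)[CH2:4][CH2:10]2`

`C[c:8]1[n:11][n:6][cH:1][n:9][n:5]1.N#CC[CH:10]=[CH2:4]>>C[C@:8]12[N:11]=[N:6][C@H:1]([N:9]=[N:5]1)[CH2:4][C@@H:10]2CC#N`

One class holds both reactions shown: taken from left to right as drawn, either one is a Diels-Alder reaction of an azine with an alkene or allene.

In both the hydrogen member and the cyanomethyl member, the left-hand side holds the same six-membered ring: the carbons C8 and C1 and the nitrogens N5, N9, N6 and N11, with a methyl group on C8 and a hydrogen on C1. Beside it stands an alkene with the carbons C10 and C4: ethene in the hydrogen member, and in the cyanomethyl member an alkene whose C10 bears the cyanomethyl group. The right-hand side of each reaction is one molecule, in which C8 and C1 are linked by three bridges of two atoms each: N5-N9, N11-N6 and C10-C4. Two bonds form, C8-C10 and C1-C4, and no bond breaks outright. C10-C4, C8-N5, C8-N11, N9-C1 and N6-C1 drop to single bonds, and N5-N9 and N11-N6 rise to double bonds. The one group changed is the one on C10: a hydrogen in the hydrogen member, a cyanomethyl group in the cyanomethyl member. It sits on C10 on both sides, directly on an atom whose bonds change; on the right-hand side that atom is bonded to C8.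

The structures of reactants and products were optimised once, at B3LYP-D3(BJ)/def2-SVP, and their harmonic frequencies come from that level too; the reaction energies compared come from the single level B3LYP-D3(BJ)/def2-SVP, for the gas phase; for both members the reaction energy is taken between the separate, relaxed molecules of the two sides, right-hand side less left-hand side; a difference of 1.0 kcal/mol or less is too close to call; above that, the lower reaction energy is the more negative or less positive one; free energy is meant at 298.15 K, with each molecule as an ideal gas at 1 atm; both reactions join two molecules into one; the entropy lost with the free motion of two molecules enters only the free energy, with a plus sign.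

Taken in electronic energy, the reaction energy is -24.9 kcal/mol in the hydrogen member's case and -22.1 kcal/mol in the cyanomethyl member's: a difference of 2.8 kcal/mol, and the hydrogen member lies lower.

In free energy the reaction energy of the hydrogen member is -6.1 kcal/mol and that of the cyanomethyl member -2.3 kcal/mol, so that the hydrogen member lies 3.8 kcal/mol lower.

The difference, the cyanomethyl member's reaction energy less the hydrogen member's, is what a formal exchange would cost or give: the cyanomethyl member's reaction forwards together with the hydrogen member's backwards.

The hydrogen member's reaction energy shifts by +18.8 kcal/mol between electronic energy and free energy; the cyanomethyl member's shifts by +19.8 kcal/mol; the difference between the two changes by 1.0 kcal/mol, from +2.8 kcal/mol to +3.8 kcal/mol.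

For 319 counted pairs from 277 reactions of the class, the median shift of a reaction energy is 18.9 kcal/mol in size, the median change of a difference 0.6 kcal/mol; eight in ten differences change by 1.1 kcal/mol or less; 233 pairs can be ranked in electronic energy, and in free energy the ranking is unchanged in 213, reversed in none and lost, as too close, in 20; this pair was itself counted for the class.

Looking ahead to the next pair of this class, carry the difference in electronic energy over unchanged; eight times out of ten the difference in free energy lies within 1.1 kcal/mol of that; the ranking is kept in 213 of 233 ranked pairs; a difference changes by 0.6 kcal/mol in the median, a reaction energy on its own shifts by 18.9 kcal/mol: at least twice as much; what is measured is the change of the kind of energy, not the error of the harmonic treatment.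

In this pair the difference changes by 1.0 kcal/mol, within the rule's 1.1 kcal/mol; in electronic energy as in free energy, the lower reaction energy belongs to the hydrogen member.

How often such an estimate holds was counted on some computed cases of the class; for further cases it may hold less often.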